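Start with the two partners as drawn. In `CC(=O)/[CH:5]=[N+:7](/C)[O-:8]` the carbon C5 carries an acetyl group and a hydrogen, the positively charged N7 carries a methyl group, and O8 bears the negative charge. In `N#CC[CH:2]=[CH2:9]` the alkene carbon C2 carries a cyanomethyl group, while C9 is an unsubstituted methylene end. The product is `CC(=O)[C@@H:5]1[N:7](C)[O:8][CH2:9][C@@H:2]1CC#N`. Two bonds form: C5-C2 closes between the two substituted carbons, and O8-C9 closes between the oxygen and the methylene end. C5-N7 drops to a single bond, and so does C2-C9. The ring drawn in the product has five members, with the acetyl and cyanomethyl groups on neighbouring carbons. At the transition state the reacting atoms form a ring of five atoms, and its shape is exo, with the acetyl carbonyl group s-trans to the reacting C5-N7 double bond.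

How high is the climb to that saddle point, and how does the answer depend on the kind of energy that is quoted? A convention comes before any value: barriers are counted from the separated molecules; unless something else is named they are given in electronic energy, in the gas phase, at ωB97M-V/def2-TZVP//B3LYP-D3(BJ)/def2-SVP.

On that footing the saddle point has a barrier of 14.3 kcal/mol in electronic energy above the separated molecules at ωB97M-V/def2-TZVP//B3LYP-D3(BJ)/def2-SVP in the gas phase. What does the vibrational ground level add? Here going from electronic energy to electronic energy with zero-point energy at B3LYP-D3(BJ)/def2-SVP in the gas phase raises the barrier, counted from the separated molecules, by 1.4 kcal/mol. The next kind is the enthalpy. The enthalpy of activation is the heat content of the transition state minus that of the starting molecules, thermal energy of motion included. For this step, going from electronic energy to enthalpy at B3LYP-D3(BJ)/def2-SVP in the gas phase moves the barrier, counted from the separated molecules, by 0.7 kcal/mol, which counts as about the same.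

What happens on the way to free energy? In the harmonic treatment, going from electronic energy to free energy (harmonic, 1 atm) at B3LYP-D3(BJ)/def2-SVP in the gas phase raises the barrier, counted from the separated molecules, by 14.7 kcal/mol. The result is a barrier of 29.0 kcal/mol in free energy (harmonic, 1 atm) above the separated molecules at ωB97M-V/def2-TZVP//B3LYP-D3(BJ)/def2-SVP in the gas phase. Does the standard state matter? With the other one the calculation gives a barrier of 27.1 kcal/mol in free energy (harmonic, 1 M) above the separated molecules at ωB97M-V/def2-TZVP//B3LYP-D3(BJ)/def2-SVP in the gas phase. And what comes of handling the low modes after Grimme? Back at the original standard state, that treatment leads to a barrier of 29.4 kcal/mol in free energy (low modes after Grimme, 1 atm) above the separated molecules at ωB97M-V/def2-TZVP//B3LYP-D3(BJ)/def2-SVP in the gas phase.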